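`O=[C:3]1[CH2:7][CH:1]=[CH:5][C@H:6](c2ccco2)[O:9]1>>O=[C:3]=[O:9].c1coc(/[CH:6]=[CH:5]\[CH:1]=[CH2:7])c1`

`O=[C:3]1[CH2:7][CH:1]=[CH:5][C@H:6](C2CCCC2)[O:9]1>>O=[C:3]=[O:9].C1CCC(/[CH:6]=[CH:5]\[CH:1]=[CH2:7])C1`

As drawn, from left to right, either reaction is a retro-hetero-Diels-Alder loss of carbon dioxide from a 3,6-dihydro-2-pyranone to a diene.

One group separates the two structures: the 2-furyl member carries a furan ring on C6, joined through the ring carbon next to the furan oxygen, and the cyclopentyl member carries a cyclopentyl ring on C6. The furan ring holds four carbons and one oxygen, the cyclopentyl ring five carbons. Each reactant is a cyclic ester with a six-membered ring of five carbons and one oxygen. Around that ring, the carbonyl carbon C3 is bonded to the methylene carbon C7, C7 to C1, C1 by a double bond to C5, C5 to C6, C6 to the ring oxygen O9, and O9 back to C3. In both reactions C7-C3 breaks and C6-O9 breaks, so the changed group stands on an atom that loses a bond. No bond forms between atoms that were unbonded in the reactant. C7-C1, C5-C6 and O9-C3 each rise to a double bond, and C1-C5 drops to a single bond. The products are carbon dioxide, built from C3, O9 and the carbonyl oxygen, and a diene with the carbon chain C7, C1, C5, C6, which bears the furan ring in the 2-furyl member and the cyclopentyl ring in the cyclopentyl member at its C6 end.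

Gaps of 1.0 kcal/mol or less are left uncalled; both kinds of energy are computed on one set of geometries, optimised at B3LYP-D3(BJ)/def2-SVP, with the harmonic frequencies from there; the zero of both barriers is the reactant at its lowest located minimum; every barrier below is computed at B3LYP-D3(BJ)/def2-SVP in the gas phase; 298.15 K and 1 atm, ideal gas, are the conditions of the free energies.

For the 2-furyl member the barrier in electronic energy is 35.7 kcal/mol, for the cyclopentyl member it is 43.4 kcal/mol: the two lie 7.7 kcal/mol apart, and the 2-furyl member has the lower barrier.

In free energy one finds a barrier of 33.3 kcal/mol for the 2-furyl member and of 40.4 kcal/mol for the cyclopentyl member, a gap of 7.1 kcal/mol with the 2-furyl member as the lower.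

Going from electronic energy to free energy, the barrier of the 2-furyl member moves by -2.4 kcal/mol, that of the cyclopentyl member by -3.0 kcal/mol: the gap (the cyclopentyl member's barrier less the 2-furyl member's) goes from +7.7 kcal/mol to +7.1 kcal/mol and so moves by 0.6 kcal/mol.

Across 387 counted pairs of 306 reactions in this class, a barrier's move has a median size of 2.1 kcal/mol, a gap's move one of 0.5 kcal/mol, and eight of ten gaps move by no more than 1.1 kcal/mol; counted over the 267 pairs whose gap is called in electronic energy: the same order in free energy in 242, the other order in 1, too close to call in 24; this pair is among those counted.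

Should a further pair of this class come up, take the gap in electronic energy as the estimate of the gap in free energy, usually to within 1.1 kcal/mol; a barrier by itself moves by 2.1 kcal/mol in the median, at least twice as far as a gap (0.5 kcal/mol); how true the harmonic treatment is lies outside these numbers.

With 0.6 kcal/mol, the move of this pair's gap lies within the allowance of 1.1 kcal/mol; the 2-furyl member has the lower barrier in electronic energy and in free energy alike: the order holds.

How often such an estimate holds was counted on some computed cases of the class; for further cases it may hold less often.

Outside that comparison, on the same geometries, the more reliable ωB97M-V/def2-TZVP gives electronic barriers of 45.0 kcal/mol for the 2-furyl member and 49.7 kcal/mol for the cyclopentyl member.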